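`C[S@:1]([CH2:6][CH3:8])=[N:2]S(=O)(=O)CC#N`

A: On S1 sit a methyl group, an ethyl chain attached through C6, and a double bond to N2. N2 in turn bears a sulfonyl group, and that group carries a methylene with the cyano group on it. H8 sits on C8, the outer carbon of the chain. The step as drawn is `C[S@:1]([CH2:6][CH3:8])=[N:2]S(=O)(=O)CC#N>>[CH2:8]=[CH2:6].C[S:1][NH:2]S(=O)(=O)CC#N`.

B: Which bonds change?

A: H8-N2 forms, H8-C8 and C6-S1 break, C8-C6 rises to a double bond, and S1-N2 drops to a single bond. As drawn, from left to right, this step is a syn elimination of a sulfilimine over five centres, the nitrogen taking the beta hydrogen, giving an alkene and a sulfenamide.

B: What would one expect from the structures alone, and how hard should it be?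

A: The forecaster reasoned that the sulfonyl group would make N2 a weaker internal base. The forecaster judged that the cyano group would add only a modest further pull. It expected no extra help for the cleavage at the primary carbon C6. The forecaster concluded that these points should raise the barrier.

B: And the sequence of the bonds?

A: The forecaster mistook C6-S1 for the stronger bond, though a carbon-sulfur single bond is weaker than a carbon-hydrogen bond, and so argued that C6-S1 would stretch after H8-C8 had lengthened. It reasoned that carbanionic character at C8 would then expel the sulfur. The forecaster concluded that the path would run in two stages of proton transfer and then cleavage. The forecaster judged that the transition state would be central.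

B: Then let us walk the path. What conventions apply?

A: Energies are given in electronic energy at B3LYP-D3(BJ)/def2-SVP in the gas phase, unless something else is named, and a barrier is counted from the minimum at the reactant end of the path. For the bonds, by bond order is meant the Wiberg bond order in the IAO basis, by charge the IAO charge.

B: Take H8-N2, H8-C8 and C6-S1. Where do those three stand at the start of the stretch?

A: At 1% of the stretch of the path in which the bonds change the electronic energy at B3LYP-D3(BJ)/def2-SVP in the gas phase is 7.1 kcal/mol above the minimum at the reactant end of the path, with H8-N2 at 2.04 Å (bond order 0.04), H8-C8 at 1.10 Å (0.90), C6-S1 at 1.94 Å (0.83).

B: Look again at H8-N2 and C6-S1. Where do the three bonds stand at a second point of the path?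

A: At 50% of the stretch of the path in which the bonds change the electronic energy at B3LYP-D3(BJ)/def2-SVP in the gas phase is 23.3 kcal/mol above the minimum at the reactant end of the path, with H8-N2 at 1.49 Å (bond order 0.28), H8-C8 at 1.23 Å (0.61), C6-S1 at 2.44 Å (0.47). The point at 50% of that stretch is not the path's end: its energy stands 23.5 kcal/mol above the minimum at the product end of the path. Next comes a reaction energy in electronic energy between the minima at the two ends of the path at B3LYP-D3(BJ)/def2-SVP in the gas phase that comes to -0.2 kcal/mol.

B: How high is the barrier?

A: The calculation gives a barrier in electronic energy above the minimum at the reactant end of the path at ωB97M-V/def2-TZVP//B3LYP-D3(BJ)/def2-SVP in the gas phase that comes to 35.8 kcal/mol. Beside it stands a barrier in electronic energy above the minimum at the reactant end of the path at B3LYP-D3(BJ)/def2-SVP in the gas phase that comes to 23.7 kcal/mol. The blind forecast of 28.0 kcal/mol for the barrier in electronic energy above the minimum at the reactant end of the path at B3LYP-D3(BJ)/def2-SVP in the gas phase lies 4.3 kcal/mol over the calculated value.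

B: Where does the transition state lie?

A: The transition state comes at 54% of the stretch of the path in which the bonds change. The blind forecast that the transition state would be central holds: the three forming and breaking bonds have made 50% of their change in bond order at the transition state, on average: by that measure (under 40% early, over 60% late) it is central; where it lies on the way, in per cent of the stretch, is another measure.

B: Do the bonds change together or one after the other?

A: Along the path H8-C8 and H8-N2 change together. As to the sequence, the blind forecast that H8-C8 would change before C6-S1 along the path is one that the numbers lean against: they put C6-S1 ahead, though not by enough on every measure for a firm call. For the shape of the path, the forecast that the path would run in two stages does not hold: the path runs in one stage. Oxidised sulfur needs a larger basis than def2-SVP. B3LYP-D3(BJ)/def2-SVP puts this step's reaction energy too low: on the same geometries ωB97M-V/def2-TZVP gives +8.0 kcal/mol. In electronic energy the step is therefore uphill, not downhill.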